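`[CH2:3]=[CH:4][CH:7]=[CH2:2].C1CC1[CH:6]=[O:5]>>C1CC1[C@H:6]1[CH2:3][CH:4]=[CH:7][CH2:2][O:5]1`

`[CH2:3]=[CH:4][CH:7]=[CH2:2].CC(C)[CH:6]=[O:5]>>CC(C)[C@H:6]1[CH2:3][CH:4]=[CH:7][CH2:2][O:5]1`

As drawn, from left to right, either reaction is a hetero-Diels-Alder reaction of a diene with a heterodienophile.

The single change between the two structures is the group on C6: a cyclopropyl ring in the cyclopropyl member, an isopropyl group in the isopropyl member. In both, the first molecule is butadiene, the four-carbon chain C3, C4, C7, C2 with its double bonds at C3-C4 and C7-C2. The second is an aldehyde, cyclopropanecarbaldehyde in the cyclopropyl member and isobutyraldehyde in the isopropyl member, with its carbonyl unit made up of C6 and O5. Two bonds form, C3-C6 and C2-O5, and none is drawn as breaking. C3-C4, C7-C2 and C6-O5 each drop to a single bond, and C4-C7 rises to a double bond. The changed group stands directly on C6, an atom that takes up a new bond. Each product is a dihydropyran, a six-membered ring of O5, C2, C7, C4, C3 and C6, with the group on C6 beside the ring oxygen.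

A barrier means, for both members, the height above the separated molecules; the numbers compared are electronic energies at B3LYP-D3(BJ)/def2-SVP; each structure is the one optimised in the gas phase, and the solvent model is laid on it by a single point; which barrier is the lower is said only for gaps over 1.0 kcal/mol. The members are compared by their exo transition states, and the endo ones are left out.

In the gas phase the calculation gives 25.4 kcal/mol for the cyclopropyl member and 22.8 kcal/mol for the isopropyl member; the gap is 2.6 kcal/mol, and the lower barrier is the isopropyl member's.

The cyclopropyl member's barrier stands at 25.8 kcal/mol and the isopropyl member's at 23.5 kcal/mol in a conductor-like polarizable continuum model of toluene; the gap is 2.3 kcal/mol, and the lower barrier is the isopropyl member's.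

The change from the gas phase to the conductor-like model of toluene moves the cyclopropyl member's barrier by +0.4 kcal/mol and the isopropyl member's by +0.7 kcal/mol; the isopropyl member's barrier less the cyclopropyl member's makes a gap of -2.6 kcal/mol before the change and of -2.3 kcal/mol after, a move of 0.3 kcal/mol.

For the 507 pairs counted in this class, which 515 reactions make up, a barrier's move has a median size of 0.5 kcal/mol, a gap's move one of 0.3 kcal/mol, and eight of ten gaps move by no more than 0.7 kcal/mol; 355 of the pairs have a gap that is called in the gas phase: in the conductor-like model of toluene the order is kept in 337 of these, turned round in none and too close to call in 18; this pair is among those counted.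

As for a further pair of this class, the gap in the gas phase stands for the gap in the conductor-like model of toluene, give or take 0.7 kcal/mol in eight cases of ten; a single barrier moves further, though by less than twice as much: 0.5 kcal/mol in the median against 0.3 kcal/mol; these numbers leave aside how near the continuum model comes to the truth.

Worked on this pair: a move of 0.3 kcal/mol, within the 0.7 kcal/mol that eight of ten keep; the order of the two holds, with the isopropyl member the lower in the gas phase as in the conductor-like model of toluene.

How often such an estimate holds was counted on some computed cases of the class; for further cases it may hold less often.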